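Read off the drawing, `Cc1c[o+][c-:8][n:9]1[C:7]#N>>Cc1co[c:8]([C:7]#N)[n:9]1` has a cyano group on N9 and a bare carbon, C8, right next to it. The class of this step gathers steps that start from one molecule, drawn from a public data set and recomputed alike, in each of which, as here, a carbon-carbon bond forms and a carbon-nitrogen bond breaks. In the steps of one class the same bonds change and the same ones share an atom; the members have at most 10 non-hydrogen atoms. The starting molecule `Cc1c[o+][c-:8][n:9]1[C:7]#N` is a five-membered ring of three carbons, one nitrogen and one oxygen. The ring oxygen carries a formal positive charge, and C8, which stands between that oxygen and N9, carries a formal negative charge. N9 has three bonds as drawn: to C8, to the cyano carbon C7, and to the ring carbon that bears the methyl group. That ring carbon is joined to the remaining ring carbon, which bears a hydrogen and closes the ring to the oxygen. C7 is bonded to the ring only through N9 and carries its triple bond to the cyano nitrogen. The step shifts the cyano group from N9 to the neighbouring atom C8: C8-C7 forms and N9-C7 breaks. At the saddle point the reacting atoms C7, C8 and N9 form a ring of three atoms. The product `Cc1co[c:8]([C:7]#N)[n:9]1` is an oxazole with the cyano group on C8, N9 now bears no substituent, and the two formal charges are gone. On geometries from B3LYP-D3(BJ)/def2-SVP throughout: electronic energies in the gas phase, with barriers from the minimum at the reactant end of the path. +1.6 kcal/mol: by so much this step's barrier moves from B3LYP-D3(BJ)/def2-SVP, 42.3 kcal/mol, to ωB97M-V/def2-TZVP, 43.9 kcal/mol. The 155 steps of its class computed alike show +0.3 kcal/mol in the median for that change, eight of ten between -5.1 kcal/mol and +6.3 kcal/mol: this step lies inside that span. In the median the class hardly moves, by +0.3 kcal/mol: what matters is the allowance; take the barrier at B3LYP-D3(BJ)/def2-SVP of a next step computed alike and add the median of its class; the barrier at ωB97M-V/def2-TZVP should lie within 6.0 kcal/mol of that: of the steps counted, eight of ten or more bear that out. This step's own barriers, 42.3 kcal/mol at B3LYP-D3(BJ)/def2-SVP and 43.9 kcal/mol at ωB97M-V/def2-TZVP, differ by 1.6 kcal/mol; adding the median gives 42.6 kcal/mol and leaves 1.3 kcal/mol: within the allowance. This step is itself among the 155 steps counted.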